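Your question: what happens along the path of `C[C:2]1=[N:7][C@@H:4](N)[NH:9]O1>>C[C@:2]1(/[N:7]=[CH:4]/N)O[NH:9]1`, and how high does the energy climb?

Let us start with what the drawing gives us. C2 carries the methyl group and is bonded to the ring oxygen and, through a double bond, to N7. C4 carries an amino group and a hydrogen, and it stands between N7 and N9. N9 carries a hydrogen and is bonded to that same ring oxygen. C2, N7, C4, N9 and the oxygen make up a five-membered ring.

Now compare the two sides. N9-C2 forms and C4-N9 breaks, while C2-N7 drops to a single bond and C4-N7 rises to a double bond. C2, N9 and the oxygen thus close a three-membered ring, and N7 and C4 with its amino group end up as an open arm on C2.

The forecaster reasoned that the amino group on C4 would ease the cleavage of C4-N9, so that bond should loosen first. It argued that the new bond at C2 would be the costly part, since C2 would have to take it up inside a three-membered ring. The transition state should therefore sit late, with C4-N9 essentially gone and N9-C2 still long. The forecaster pictured a single motion of N9 with no intermediate, and it expected one transition state on a path of one stage. It also reasoned that an uphill reaction, a forbidden-type shift and the new small ring would set the height of the barrier.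

Now to the calculation. Barriers are counted from the minimum at the reactant end of the path; unless something else is named they are given in electronic energy, in the gas phase, at B3LYP-D3(BJ)/def2-SVP. By bond order is meant the Wiberg bond order in the IAO basis, by charge the IAO charge.

Look at N9 and the carbons C2 and C4: 3% into the stretch of the path in which the bonds change, the electronic energy at B3LYP-D3(BJ)/def2-SVP in the gas phase stands at 22.0 kcal/mol above the minimum at the reactant end of the path; N9-C2 is 2.18 Å long (bond order 0.02), C4-N9 is 1.69 Å long (0.82). Do the two bonds at N9 change together, or one after the other? C4-N9 reaches half of its change at 40% of the stretch of the path in which the bonds change, while N9-C2 reaches half of its change at 73% of that stretch. The blind forecast that C4-N9 would change before N9-C2 along the path holds: along the path C4-N9 changes before N9-C2.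

Where does the transition state lie? The transition state comes at 59% of the stretch of the path in which the bonds change. At the transition state, C4-N9 is further along than N9-C2. On its position, the blind forecast that the transition state would be late does not hold: judged by how far the bond changes have come at the transition state, 48% on average (under 40% early, over 60% late), the transition state is central; the per cent of the stretch says where it lies on the way, which is another measure.

How high does the path reach there? The calculation gives a barrier of 61.9 kcal/mol in electronic energy above the minimum at the reactant end of the path at ωB97M-V/def2-TZVP//B3LYP-D3(BJ)/def2-SVP in the gas phase. The path itself shows a barrier of 58.7 kcal/mol in electronic energy above the minimum at the reactant end of the path at B3LYP-D3(BJ)/def2-SVP in the gas phase. The blind forecast of 48.0 kcal/mol for the barrier in electronic energy above the minimum at the reactant end of the path at B3LYP-D3(BJ)/def2-SVP in the gas phase was 10.7 kcal/mol too low. The blind forecast that the path would run in one stage holds: the path runs in one stage.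

Then turn back to N9-C2 and C4-N9: 74% into the stretch of the path in which the bonds change, the electronic energy at B3LYP-D3(BJ)/def2-SVP in the gas phase stands at 53.9 kcal/mol above the minimum at the reactant end of the path; N9-C2 is 1.91 Å long (bond order 0.50), C4-N9 is 2.48 Å long (0.15). The point at 74% of that stretch is not the path's end: its energy stands 39.1 kcal/mol above the minimum at the product end of the path. The calculation arrives at a reaction energy in electronic energy between the minima at the two ends of the path at B3LYP-D3(BJ)/def2-SVP in the gas phase that comes to 14.8 kcal/mol.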